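Which bonds form and break in each of two unrelated reactions, and what does the calculation give for the climb of each to its saddle point?

The first reaction is `[OH:5][N:4]=[CH2:12].O=[C:9]=[NH:3]>>O=[C:9]([NH2:3])[CH2:12][N:4]=[O:5]`. Two bonds form in it and one breaks: C12-C9 forms, N3-H5 forms and O5-H5 breaks. Three further bonds change order in the drawing. C9-N3 drops to a single bond, C12-N4 drops to a single bond and N4-O5 rises to a double bond.

The oxime `[OH:5][N:4]=[CH2:12]` holds a methylene end, C12, joined by a double bond to N4, and N4 carries the hydroxyl group made up of O5 and H5. Isocyanic acid, `O=[C:9]=[NH:3]`, is a chain of three heavy atoms: N3, bearing its own hydrogen, is doubly bonded to C9, and C9 is doubly bonded to an unlabelled oxygen. That oxygen keeps its double bond to C9 throughout. Now trace H5: it leaves O5 and lands on N3, which then bears two hydrogens. C12 takes C9 as a new neighbour. Walking round the reacting atoms gives C12, C9, N3, H5, O5, N4 and back to C12, and at the transition state they form a ring of six atoms.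

The product `O=[C:9]([NH2:3])[CH2:12][N:4]=[O:5]` is an open chain. C9 now carries an amide group, with N3 for its nitrogen and the unlabelled atom for its carbonyl oxygen. C12 is a methylene group standing between C9 and N4, and N4 and O5 make up a nitroso group. What stands at the end that was absent at the start is a carbon-carbon bond, an amide group and a nitroso group. The hydroxyl group of the oxime and its carbon-nitrogen double bond are gone.

The second reaction is `O[C:14](O)=[O:1].C[C:8](N)=[O:13]>>C[C:8]1(N)[O:1][C:14](O)(O)[O:13]1`. Two bonds form here: C8-O1 forms and O13-C14 forms. No bond breaks in the drawing. C8-O13 drops to a single bond and C14-O1 drops to a single bond, and each of these pairs of atoms stays joined.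

Carbonic acid, `O[C:14](O)=[O:1]`, has C14 doubly bonded to O1 and carrying two hydroxyl groups. Acetamide, `C[C:8](N)=[O:13]`, has C8 doubly bonded to O13 and carrying a methyl group and an amino group. Each carbonyl oxygen reaches across to the carbon of the other molecule: O1 binds C8 and O13 binds C14. At the transition state the reacting atoms form a ring of four atoms.

The product `C[C:8]1(N)[O:1][C:14](O)(O)[O:13]1` is a ring of four atoms, C8, O1, C14 and O13 in turn, with carbon and oxygen alternating. C8 keeps its methyl and amino groups, and C14 keeps its two hydroxyl groups. Both of these carbons end with four single bonds. What is new at the end is the ring itself, and both carbonyl groups of the starting molecules have gone into it.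

Side by side, the drawings have some things in common. Each holds carbon, nitrogen, oxygen and hydrogen and nothing else. In each, a carbon with a double bond to a heteroatom takes on a new single bond to an atom of the other molecule. They part in what they build: the first reaction ends in an open chain held by a new carbon-carbon bond, the second reaction in a ring whose two new bonds are both carbon-oxygen bonds. In the first reaction a hydrogen travels from oxygen to nitrogen and a new double bond appears between nitrogen and oxygen. In the second reaction every hydrogen stays on the atom that bore it at the start.

For the pair as a whole, one or more of the bonds that form or break in the first reaction end at a hydrogen atom, in the second reaction none does; both start from two molecules and end as one; the two are paired because their electronic barriers lie within 5.0 kcal/mol, their heavy atoms within three, they share no molecule and are not of one class.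

All barriers here stand at ωB97M-V/def2-TZVP on geometries from B3LYP-D3(BJ)/def2-SVP in the gas phase; each barrier is counted from the separated molecules. Zero-point and thermal terms come from a frequency calculation at B3LYP-D3(BJ)/def2-SVP, at 298.15 K.

The first reaction's barrier in kcal/mol: electronic energy 35.3; with zero-point energy 34.9; enthalpy 33.7; free energy (harmonic, 1 atm) 46.1; free energy (low modes after Grimme, 1 M) 44.3. From electronic energy to free energy, the second reaction's barrier in kcal/mol reads 40.1 (electronic energy), 40.8 (zero-point energy added), 39.9 (enthalpy), 54.2 (free energy, harmonic, 1 atm), 51.9 (free energy, low modes after Grimme, 1 M).

From 1 atm to 1 M both free-energy barriers fall by 1.9 kcal/mol at 298.15 K (RT ln 24.46): in each reaction two molecules become one saddle point. What is left of the last step once the standard state is set aside, about 0.0 in the first reaction and about -0.4 kcal/mol in the second, is the low modes' treatment after Grimme.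

In electronic energy the second reaction's barrier is the higher by 4.8 kcal/mol, in free energy (low modes after Grimme, 1 M) by 7.6 kcal/mol: the gap has grown by 2.8 kcal/mol. Zero-point energy changes the first reaction's barrier less the second's by -1.1, the step to enthalpy by -0.3, the step to free energy by -1.9 and the last step by +0.5 kcal/mol; a plus raises the first reaction's barrier against the second's. Of the four steps the step to free energy moves the gap most; in 42 of every 100 pairs of this kind (a hydrogen at the changing bonds in one reaction alone; both from two molecules to one) chosen as this one is, computed alike, in which one step leads at all, the same step leads. Going from enthalpy to free energy (harmonic, 1 atm) moves the second reaction's barrier by +14.3 and the first reaction's by +12.4 kcal/mol: the second reaction's step is the higher by 1.9 kcal/mol. Of the first reaction's step of +12.4 kcal/mol from enthalpy to free energy (harmonic, 1 atm), translation gives +10.5, rotation +4.0, the vibrations -2.1 kcal/mol. The second reaction: translation +10.8, rotation +5.4, vibrations -1.9 kcal/mol: together the step of +14.3 kcal/mol from enthalpy to free energy (harmonic, 1 atm). The gap between the two steps comes from the motion of whole molecules (translation and rotation): 1.7 kcal/mol; in the vibrations the two steps differ by no more than 0.5 kcal/mol; the larger of the two differences comes from the motion of whole molecules in 82 of 100 pairs of this kind in which this step leads. The zero-point step is the lower where a hydrogen is among the atoms whose bonds form or break, as in 67 of 100 pairs of this kind; here every pair of the kind is counted, whichever step leads, and only the two zero-point steps are compared.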